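`C/[N+:4]([O-:1])=[CH:3]/C#N.C/[CH:8]=[N:7]/C`

Methyl groups sit on N4, N7 and C8, and a cyano group sits on C3, in the reaction as drawn: `C/[N+:4]([O-:1])=[CH:3]/C#N.C/[CH:8]=[N:7]/C>>C[N:4]1[O:1][C@H:8](C)[N:7](C)[C@@H:3]1C#N`.

The step drawn here, read from left to right, is a 1,3-dipolar cycloaddition of a nitrone to an imine.

What does each molecule bring? The nitrone `C/[N+:4]([O-:1])=[CH:3]/C#N` carries a formal positive charge on N4 and a formal negative charge on O1. N4 is double-bonded to C3 and also bears its methyl group, while C3 bears one hydrogen beside the cyano group. The imine `C/[CH:8]=[N:7]/C` has its double bond between N7 and C8. N7 bears a methyl group, and C8 bears a methyl group and one hydrogen.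

Which atoms meet? The nitrone offers its two ends, C3 and O1, with N4 between them, and the imine offers both atoms of its double bond. Two bonds form: C3-N7 joins the carbon end of the nitrone to the imine nitrogen, and O1-C8 joins the oxygen end to the imine carbon.

What becomes of the bonds already there? C3-N4 drops to a single bond, and N7-C8 drops to a single bond. N4-O1 is drawn as a single bond on both sides of the arrow, and no bond is drawn as breaking.

What is new in the product? The product `C[C@H:8]1[O:1][N:4](C)[C@@H:3](C#N)[N:7]1C` holds a ring of five atoms, closed by the two new bonds, and it carries no formal charge. C3 and C8 are now stereocentres as drawn.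

What shape does the step take at its saddle point? The transition state is exo, and there the reacting atoms form a ring of five atoms.

The geometries come from B3LYP-D3(BJ)/def2-SVP; the barriers, electronic energies in the gas phase, count from the separated molecules. This step's barrier reads 19.9 kcal/mol at B3LYP/def2-SVP and 11.4 kcal/mol at B3LYP-D3(BJ)/def2-SVP, a move by -8.5 kcal/mol. For that change the class's median is -8.2 kcal/mol over 63 steps computed alike; eight of ten lie between -9.4 kcal/mol and -6.8 kcal/mol; this step lies inside that span. Add the class's median to a barrier at B3LYP/def2-SVP: in eight of ten or more of these steps the sum lay within 1.4 kcal/mol of the barrier at B3LYP-D3(BJ)/def2-SVP; on a next step of the class allow for as much. On this step itself 19.9 kcal/mol with the median added gives 11.7 kcal/mol, 0.3 kcal/mol from the 11.4 kcal/mol at B3LYP-D3(BJ)/def2-SVP: within that allowance; taken as it is, the barrier at B3LYP/def2-SVP misses that at B3LYP-D3(BJ)/def2-SVP by 8.5 kcal/mol; this step is one of the 63 steps counted.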